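I read the groups first. The partners are `CC[N+:3](=[CH2:2])[O-:7]` and `C/[CH:6]=[CH:4]/C(F)(F)F`. C2 is a methylene end, double-bonded to N3. It carries two hydrogens and nothing else. N3 holds an ethyl group and O7. N3 has the positive formal charge and O7 the negative one. In the other partner C4 and C6 share the double bond. C4 bears the trifluoromethyl group and one hydrogen. C6 bears a methyl group and one hydrogen. Now the step as drawn: `CC[N+:3](=[CH2:2])[O-:7].C/[CH:6]=[CH:4]/C(F)(F)F>>CC[N:3]1[CH2:2][C@@H:4](C(F)(F)F)[C@H:6](C)[O:7]1`.

As drawn, from left to right, this step is a 1,3-dipolar cycloaddition of a nitrone to an alkene.

I list what must change. C2-C4 forms. O7-C6 forms. C2-N3 drops to a single bond. C4-C6 drops to a single bond. The ethyl group stays on N3. The trifluoromethyl group stays on C4. The methyl group stays on C6. The product is drawn with a ring of five atoms and with no formal charges. That ring runs through N3, C2, C4, C6 and O7. In the product O7 sits between N3 and C6. C2 sits between N3 and C4. C4 and C6 are stereocentres in the drawn product. The transition state on this path is exo, with the methyl group as the reference group. The reacting atoms form a ring of five atoms there.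

I need my terms for the walk. Here the level is B3LYP-D3(BJ)/def2-SVP in the gas phase, energies are told in electronic energy and a barrier is measured from the complex of the two partners, save where something else is named. The charges are IAO charges and the bond orders are of Wiberg's kind, in the IAO basis. Along the path the bonds change in one stage.

The atoms to watch are C2, C4, O7 and C6. Once 25% of the stretch of the path in which the bonds change lies behind, the electronic energy at B3LYP-D3(BJ)/def2-SVP in the gas phase has come to 8.1 kcal/mol above the complex of the two partners; C2-C4 measures 2.52 Å (bond order 0.13), O7-C6 measures 2.31 Å (0.15).

How high is the climb? The climb comes out as a 12.3 kcal/mol barrier at B3LYP-D3(BJ)/def2-SVP in the gas phase, in electronic energy, above the complex of the two partners. Beside it I place a 15.3 kcal/mol barrier at ωB97M-V/def2-TZVP//B3LYP-D3(BJ)/def2-SVP in the gas phase, in electronic energy, above the complex of the two partners.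

Where does the transition state lie? The transition state is reached at 51% of the stretch of the path in which the bonds change. How far have the two forming bonds come there? The two forming bonds have made 38% of their change in bond order at the transition state, on average: by that measure (under 40% early, over 60% late) it is early; where it lies on the way, in per cent of the stretch, is another measure.

I return to C2-C4 and O7-C6 at that spot. Once 51% of the stretch of the path in which the bonds change lies behind, the electronic energy at B3LYP-D3(BJ)/def2-SVP in the gas phase has come to 12.3 kcal/mol above the complex of the two partners; C2-C4 measures 2.19 Å (bond order 0.38), O7-C6 measures 2.06 Å (0.37).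

At 51% of that stretch the path is not yet at its end: the energy there lies 36.3 kcal/mol above the minimum at the product end of the path. The calculation gives a reaction energy of -24.0 kcal/mol at B3LYP-D3(BJ)/def2-SVP in the gas phase, in electronic energy, between the minima at the two ends of the path.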